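Which groups sit on the atoms that react, and which sit next to them? The step as drawn is `O=[S:4]1(=O)[CH2:8][C:9](F)=[CH:1][C@H:7]1c1ccccc1>>O=[S:4]=O.F[C:9](=[CH2:8])/[CH:1]=[CH:7]\c1ccccc1`. On the left stands a five-membered ring. Its atoms run S4, C8, C9, C1, C7 and back to S4. S4 carries two oxygen atoms and has two bonds to carbon. C7 bears the phenyl group and one hydrogen. C8 is a methylene with no other substituent. C9 sits next to C8 and bears the fluorine atom. C1 sits next to C7 and bears one hydrogen. C9 and C1 are the two ends of the ring's only double bond. On the right stand two separate molecules: sulfur dioxide, `O=S=O`, and the diene `[CH2:8]=[C:9](F)/[CH:1]=[CH:7]\c1ccccc1`, with the fluorine on C9 and the phenyl group on C7.

What must change to get from left to right? Setting the two sides against each other answers that. C8-S4 breaks and C7-S4 breaks. C8-C9 rises to a double bond, C1-C7 rises to a double bond, and C9-C1 drops to a single bond. The step drawn here, read from left to right, is a cheletropic loss of sulfur dioxide from a 3-sulfolene to a diene. The drawing gives no height for the path and no sequence for the bonds; those have to come from the calculation.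

What should one expect from the structures alone? The forecaster expected the whole step to run in one stage, through a single transition state with no intermediate. It reasoned that the two carbon-sulfur bonds would differ. The phenyl group on C7 should stabilise the benzylic character developing there as C7-S4 stretches. C8 would get no such help from the fluorine next to it. The forecaster concluded that C7-S4 would break ahead of C8-S4. The forecaster pictured a central transition state with both bonds still partly in place. The forecaster argued that the phenyl group should lower the barrier of the parent ring, and it guessed a height from there.

Four things have to be known now: the height of the path, the place of its top, the sequence of the two bonds and the shape of the path. Any number needs its terms stated. Unless something else is named, an energy here is an electronic energy at B3LYP-D3(BJ)/def2-SVP in the gas phase, and a barrier is counted from the minimum at the reactant end of the path. The bond orders are of Wiberg's kind, in the IAO basis and the charges are IAO charges.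

In what state are the two carbon-sulfur bonds on the climb? The lengths of both and their bond orders are the things to look at. 25% into the stretch of the path in which the bonds change, the electronic energy at B3LYP-D3(BJ)/def2-SVP in the gas phase stands at 11.5 kcal/mol above the minimum at the reactant end of the path; C8-S4 is 1.93 Å long (bond order 0.66), C7-S4 is 2.21 Å long (0.48).

How high does the path go? The climb comes out as a 17.2 kcal/mol barrier in electronic energy above the minimum at the reactant end of the path at B3LYP-D3(BJ)/def2-SVP in the gas phase. Beside it stands a 32.4 kcal/mol barrier in electronic energy above the minimum at the reactant end of the path at ωB97M-V/def2-TZVP//B3LYP-D3(BJ)/def2-SVP in the gas phase. As for the height, the blind forecast of 31.0 kcal/mol for the barrier in electronic energy above the minimum at the reactant end of the path at B3LYP-D3(BJ)/def2-SVP in the gas phase lies 13.8 kcal/mol over the calculated value.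

Where on the stretch does that top lie? The transition state comes at 50% of the stretch of the path in which the bonds change. The blind forecast that the transition state would be central holds: judged by how far the bond changes have come, the transition state is central.

Do the two carbon-sulfur bonds change together or one after the other? Each bond has its own midpoint of change, and that is the thing to read. C7-S4 is half changed at 40% of the stretch of the path in which the bonds change, and C8-S4 is half changed at 55% of that stretch. On the sequence of the two bonds, the blind forecast that C7-S4 would change before C8-S4 along the path has the numbers leaning in its favour: they put C7-S4 ahead, though not by enough on every measure for a firm call.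

Is there a pause anywhere along the way? The forecast that the path would run in one stage holds: along the path the bonds change in one stage.

What is left of the carbon-sulfur bonds on the far side of the top? The two lengths and bond orders are again the things to look at, this time near the close of the stretch. 98% into the stretch of the path in which the bonds change, the electronic energy at B3LYP-D3(BJ)/def2-SVP in the gas phase stands at 5.4 kcal/mol above the minimum at the reactant end of the path; C8-S4 is 2.75 Å long (bond order 0.08), C7-S4 is 2.93 Å long (0.03). At 98% of that stretch the path is not yet at its end: the energy there lies 5.0 kcal/mol above the minimum at the product end of the path. The calculation gives a reaction energy of 0.4 kcal/mol in electronic energy between the minima at the two ends of the path at B3LYP-D3(BJ)/def2-SVP in the gas phase. With the geometries unchanged, a better level, ωB97M-V/def2-TZVP, gives this step a reaction energy of +12.2 kcal/mol.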